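Take the reaction as drawn, and you can read the groups at the reacting atoms straight off it: `Fc1ccc([C:9](=[O:3])/[CH:4]=[C:6](/C(F)(F)F)[O:7][SiH3:8])cc1>>Fc1ccc(/[C:9]([O:3][SiH3:8])=[CH:4]/[C:6](C(F)(F)F)=[O:7])cc1`. As drawn, from left to right, this step is a 1,5-shift of a silyl group between the two oxygens of a silyl enol ether of a 1,3-dicarbonyl compound.

What sits at each end of the chain? On the left you have C9, which carries a fluorophenyl ring, with the fluorine para to C9, and is double-bonded to O3, so that end is an aryl ketone. At the other end you have C6, which carries a trifluoromethyl group and a single bond to O7, and O7 in turn carries the silyl group through Si8. Between them stands C4, which bears one hydrogen, with a double bond to C6 and a single bond to C9. So you can trace a row of five atoms, O3, C9, C4, C6 and O7, with Si8 attached to O7.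

Where does the silyl group end up? On O3, at the other end of that row: the O3-Si8 bond forms and the O7-Si8 bond breaks. And what happens along the row? Look at each bond in turn. C9-C4 rises to a double bond, and C6-O7 rises to a double bond. O3-C9 drops to a single bond, and C4-C6 drops to a single bond.

What is new in the product? The silyl enol ether now lies on the aryl side: C9 bears the fluorophenyl ring and O3 with its silyl group. C6 bears the trifluoromethyl group and the carbonyl oxygen O7, which gives you a trifluoromethyl ketone.

The geometries come from B3LYP-D3(BJ)/def2-SVP; the barriers, electronic energies in the gas phase, count from the reactant at its lowest located minimum. At B3LYP/def2-SVP this step's barrier is 6.2 kcal/mol, at B3LYP-D3(BJ)/def2-SVP 5.8 kcal/mol: a move by -0.4 kcal/mol. That move has a median of -0.3 kcal/mol in its class (96 steps computed alike) and runs from -0.8 kcal/mol to +0.4 kcal/mol in eight of ten: this step lies inside that span. The class's median move, -0.3 kcal/mol, is small: what counts on a next step of this class computed alike is the allowance: the barrier at B3LYP/def2-SVP with the median added came within 0.7 kcal/mol of the barrier at B3LYP-D3(BJ)/def2-SVP in eight of ten or more of these steps. This step's own sum, 5.9 kcal/mol, misses its barrier at B3LYP-D3(BJ)/def2-SVP by 0.1 kcal/mol: within the allowance; with nothing added the two barriers lie 0.4 kcal/mol apart; this step is one of the 96 steps counted.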